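How far along its path does the saddle point of `Br[C:6](=[CH2:4])[CH:1]=[O:8].C1C[CH:3]=[CH:9]O1>>Br[C:6]1=[CH:1][O:8][C@@H:3]2CCO[C@@H:9]2[CH2:4]1` lie, and where does that stand among steps of its own kind?

Let us begin with the bonds that have to be made and broken. Two bonds have to be made: C4-C9 forms between the methylene end of one molecule and a ring carbon of the other, and O8-C3 forms between the carbonyl oxygen and the neighbouring ring carbon. Nothing has to break outright. The remaining changes are changes of bond order: C6-C1 rises to a double bond, while C4-C6, C1-O8 and C9-C3 each drop to a single bond.

Now look at the two molecules that carry these atoms. The open-chain partner, `[CH2:4]=[C:6](Br)[CH:1]=[O:8]`, is an aldehyde whose four-atom chain runs C4, C6, C1, O8. The cyclic partner, `[CH:3]1=[CH:9]OCC1`, is a five-membered ring of four carbons and one oxygen, and its double bond is C9-C3. The product, `Br[C:6]1=[CH:1][O:8][C@@H:3]2CCO[C@@H:9]2[CH2:4]1`, holds two rings that share C9-C3: a new six-membered ring made of C6, C1, O8, C3, C9 and C4, and the original five-membered ring.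

As drawn, from left to right, this step is a hetero-Diels-Alder reaction of a heterodiene with an alkene.

The heterodiene is therefore the chain from C4 to O8, and the alkene is the C9-C3 unit. Next, take the reacting atoms one at a time and see what each one bears. C4 is a bare methylene end with two hydrogens. C6 bears the bromine, which stays on C6 in the product. C1 is the aldehyde carbon, with one hydrogen, and it keeps that hydrogen. On the other partner, C9 and C3 each bear one hydrogen. C9 is bonded to the ring oxygen, and C3 is bonded to a ring methylene group. In the product, C3 therefore carries O8 as well as that methylene group, while C9 carries C4 as well as the ring oxygen. At the saddle point, the reacting atoms form a ring of six atoms, and the shape is endo.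

A bond's progress is the share made of its change in Wiberg bond order from end to end of the path; the energies, electronic, in the gas phase, at B3LYP-D3(BJ)/def2-SVP, count from the complex of the two partners. This step's barrier is 25.2 kcal/mol and its reaction energy -23.9 kcal/mol. The saddle point in numbers: C4-C9 2.00 Å (bond order 0.47) and O8-C3 2.23 Å (bond order 0.26). On the mean the two forming bonds have come 38% of their way at the saddle point; the 165 steps of its class computed alike show a median of 35%, eight of ten between 28% and 42%: this step lies inside that span. Up to a reaction energy of -29.0 kcal/mol, their median, these steps make up the more downhill half, with saddle points at a median of 30%; the other half at 39%: in this class the bonds have come less far at the saddle points of the more downhill steps; this step is of the less downhill half. Three classes, computed alike and ordered by their median reaction energies, each with that median and, behind it, the median of how far the bonds have come at its saddle points: 233 steps of the kind a 1,3-dipolar cycloaddition of a diazo compound to an alkyne: -44.0 kcal/mol, 27%; this step's own class, 165 steps: -29.0 kcal/mol, 35%; 54 steps of the kind an ester pyrolysis (syn elimination of an acid from a carboxylic or carbonic ester): +9.6 kcal/mol, 53%. In 63 of every 100 steps of this step's class the bond that stands in C4-C9's place is further along at the saddle point than the one in O8-C3's, in 0 the other way round; in 37 the two are level or no call can be made; in this step C4-C9 is the further along. Within 7 points of the median of this step's class: there lie eight of ten or more of its steps, and so much a next step of the class has to allow for; less far the more downhill that next step is.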